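In `FC(F)(F)[C:3]#[N+:8][S-:1].COC[C:7](c1ncco1)=[O:6]>>COC[C@@:7]1(c2ncco2)[C:3](C(F)(F)F)=[N:8][S:1][O:6]1` the bonds to make are C3-C7 and S1-O6, and the ones that give way are the multiple bonds C3-N8 and C7-O6.

As drawn, from left to right, this step is a 1,3-dipolar cycloaddition of a nitrile sulfide to a carbonyl group. This way round is one of two ways in which these two partners could add; calculation alone does not settle which way such partners take in an experiment.

The nitrile sulfide is a three-atom unit. C3 carries a trifluoromethyl group and is triple-bonded to N8, N8 carries a formal positive charge, and S1 at the end of the unit carries a formal negative charge. The other partner is a ketone. Its carbonyl carbon C7 is double-bonded to O6 and carries two groups: a methoxymethyl group and an oxazole ring, joined through the ring carbon that lies between the ring nitrogen and the ring oxygen.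

On the right stands one neutral molecule with a new five-membered ring, made up of C7, C3, N8, S1 and O6 in that order. C3-C7 is a new carbon-carbon bond, joining the nitrile carbon to the old carbonyl carbon. S1-O6 is the new bond that closes the ring, and it ties the sulfur end of one partner to the oxygen of the other. C7-O6 drops to a single bond, and C3-N8, triple on the left, is drawn as a double bond in the ring. The formal charges on N8 and S1 are gone from the drawing. C7 ends up with four different neighbours, namely O6, C3, the methoxymethyl carbon and the oxazole carbon, and the product is drawn with one defined configuration at that centre.

One set of geometries, optimised at B3LYP-D3(BJ)/def2-SVP, serves both levels; a reaction energy is the difference between the separate, relaxed molecules of the two sides; the energies are electronic, in the gas phase. From B3LYP-D3(BJ)/def2-SVP to ωB97M-V/def2-TZVP this step's reaction energy goes from -22.7 kcal/mol to -35.3 kcal/mol; that is a shift of -12.6 kcal/mol. In this class, with 63 steps counted, shifts run from -10.0 kcal/mol to -6.9 kcal/mol in eight cases of ten, with a median of -8.3 kcal/mol; this step, not one of those counted, lies under that span. With a further step of this class in hand, the class's rule gives that step's reaction energy at ωB97M-V/def2-TZVP as the one at B3LYP-D3(BJ)/def2-SVP less 8.3 kcal/mol, allowing 1.7 kcal/mol, as far as that span reaches from the median; what the margin covers is the shift's spread among the counted steps, not the error of either level. Worked on this step, -22.7 kcal/mol less 8.3 kcal/mol makes -31.0 kcal/mol; the value computed at ωB97M-V/def2-TZVP is -35.3 kcal/mol, a gap of 4.3 kcal/mol, outside the margin.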